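At the reactant end of the path lies `C=C(C)[N:6]([NH2:7])[CH:1](C)[O:2]C`, with every one of its bonds still intact. Its centre is N6, a nitrogen with three neighbours: the carbon of an alkenyl group that also bears a methyl group and a methylene end, the amino nitrogen N7, and C1. C1 in turn carries a methyl group, one hydrogen and the methoxy oxygen O2. N7 carries two hydrogens, and one of them is H7, the atom that moves in this step. With labels on the reacting atoms, the reaction as drawn is `C=C(C)[N:6]([NH2:7])[CH:1](C)[O:2]C>>[H]/[N:7]=[N+:6](\C(=C)C)[CH-:1]C.C[OH:2]`. The far side holds two species: `CO`, which is methanol, and `[H]/[N:7]=[N+:6](/[CH-:1]C)C(=C)C`, drawn with a positive formal charge on N6 and a negative formal charge on C1.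

Reading the two sides against each other gives the bonds that must change. The bond C1-O2 breaks, the bond N7-H7 breaks, and a new bond O2-H7 forms. So the methoxy oxygen parts from C1 and collects a hydrogen from N7. In the reactant, N7 and O2 are linked through N6 and C1, and H7 has to cross from one end of that chain to the other. Three questions remain open. Where along the path does the transition state lie? How high is it? Do these bonds change together or one after the other? The drawn structures leave all three unanswered, and the answers come from following the atoms along the path.

What follows is electronic energy at B3LYP-D3(BJ)/def2-SVP in the gas phase wherever nothing else is named, with each barrier counted from the minimum at the reactant end of the path. The bond orders are of Wiberg's kind, in the IAO basis. Three contacts carry the story: the carbon-oxygen bond that holds the methoxy group, the gap between H7 and O2, and the bond that ties H7 to N7. 2% into the stretch of the path in which the bonds change, the electronic energy at B3LYP-D3(BJ)/def2-SVP in the gas phase stands at 16.0 kcal/mol above the minimum at the reactant end of the path; O2-H7 is 2.14 Å long (bond order 0.02), C1-O2 is 1.57 Å long (0.82), N7-H7 is 1.03 Å long (0.90).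

The next place to look is the same three contacts near the crest of the energy profile. 76% into that stretch the energy stands at 45.1 kcal/mol; O2-H7 is 1.56 Å long (bond order 0.22), C1-O2 is 2.48 Å long (0.16), N7-H7 is 1.10 Å long (0.69). At 76% of that stretch the path is not yet at its end: the energy there lies 21.9 kcal/mol above the minimum at the product end of the path. The calculation gives a reaction energy of 23.2 kcal/mol in electronic energy between the minima at the two ends of the path at B3LYP-D3(BJ)/def2-SVP in the gas phase.

Where, then, does the transition state lie along the stretch of bond change? The transition state comes at 77% of the stretch of the path in which the bonds change, and judged by how far the bond changes have come, the transition state is central. How high does that saddle point stand? The climb to it comes out as a barrier of 45.1 kcal/mol in electronic energy above the minimum at the reactant end of the path at B3LYP-D3(BJ)/def2-SVP in the gas phase, and beside it stands a barrier of 50.2 kcal/mol in electronic energy above the minimum at the reactant end of the path at ωB97M-V/def2-TZVP//B3LYP-D3(BJ)/def2-SVP in the gas phase.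

Which of the changing bonds moves first, and do the two bonds to H7 move as a pair? In the calculation, along the path C1-O2 changes before O2-H7, and along the path N7-H7 lags behind C1-O2. Along the path O2-H7 and N7-H7 change together. Put in numbers, C1-O2 is half changed at 37% of the stretch of the path in which the bonds change, O2-H7 is half changed at 86% of that stretch, and N7-H7 is half changed at 86% of that stretch.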